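Look at `C[C:3]1=[C:2](F)[CH2:8][N:6]=[N:5][CH2:4]1>>C[C:3]([C:2](F)=[CH2:8])=[CH2:4].[N:6]#[N:5]` and ask which bonds have to change. C8-N6 breaks and C4-N5 breaks, and those are the two bonds lost from the ring. C8-C2 rises to a double bond, C3-C4 rises to a double bond, and C2-C3 drops to a single bond. N5-N6 rises to a triple bond, and that pair of nitrogens leaves as `[N:6]#[N:5]`. What remains is `[CH2:4]=[C:3](C)[C:2](=[CH2:8])F`, with the fluorine still on C2 and the methyl group still on C3. Count the ring in `C[C:3]1=[C:2](F)[CH2:8][N:6]=[N:5][CH2:4]1` as you go round it: C2, C8, N6, N5, C4, C3, six atoms. The step drawn here, read from left to right, is a retro-Diels-Alder loss of dinitrogen from a 3,6-dihydropyridazine to a diene.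

Where was the geometry found? The saddle point and the minima on both sides were optimised at B3LYP-D3(BJ)/def2-SVP in gas phase, and every other level you meet here is a single point on those same structures. So two questions stand open. How high is the barrier at each of those levels? And how far, and in which direction, does each one shift it from the value at the geometry's own level?

One convention comes ahead of any number: what follows is electronic energy at B3LYP-D3(BJ)/def2-SVP in the gas phase wherever nothing else is named, with each barrier counted from the reactant at its lowest located minimum. Begin with the optimisation itself, which delivers a barrier in electronic energy above the reactant at its lowest located minimum at B3LYP-D3(BJ)/def2-SVP in the gas phase that comes to 10.7 kcal/mol.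

Now go to B3LYP-D3(BJ)/6-31G(d). Its single point returns a barrier in electronic energy above the reactant at its lowest located minimum at B3LYP-D3(BJ)/6-31G(d)//B3LYP-D3(BJ)/def2-SVP in the gas phase that comes to 9.8 kcal/mol. Next take B3LYP-D3(BJ)/def2-TZVP. There you find a barrier in electronic energy above the reactant at its lowest located minimum at B3LYP-D3(BJ)/def2-TZVP//B3LYP-D3(BJ)/def2-SVP in the gas phase that comes to 9.0 kcal/mol. Now turn to M06-2X/6-31G(d). Its single point comes with a barrier in electronic energy above the reactant at its lowest located minimum at M06-2X/6-31G(d)//B3LYP-D3(BJ)/def2-SVP in the gas phase that comes to 13.2 kcal/mol. What about PBE0-D3(BJ)/def2-SVP? You read a barrier in electronic energy above the reactant at its lowest located minimum at PBE0-D3(BJ)/def2-SVP//B3LYP-D3(BJ)/def2-SVP in the gas phase that comes to 14.9 kcal/mol. And PBE0-D3(BJ)/def2-TZVP? There you have a barrier in electronic energy above the reactant at its lowest located minimum at PBE0-D3(BJ)/def2-TZVP//B3LYP-D3(BJ)/def2-SVP in the gas phase that comes to 13.3 kcal/mol.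

How much energy lies between the two sides of the step? Take the levels in the same order. The optimisation itself comes with a reaction energy in electronic energy between the separate, relaxed molecules of the two sides at B3LYP-D3(BJ)/def2-SVP in the gas phase that comes to -33.4 kcal/mol. The next single point brings a reaction energy in electronic energy between the separate, relaxed molecules of the two sides at B3LYP-D3(BJ)/6-31G(d)//B3LYP-D3(BJ)/def2-SVP in the gas phase that comes to -32.0 kcal/mol. Then comes a reaction energy in electronic energy between the separate, relaxed molecules of the two sides at B3LYP-D3(BJ)/def2-TZVP//B3LYP-D3(BJ)/def2-SVP in the gas phase that comes to -39.3 kcal/mol. After that stands a reaction energy in electronic energy between the separate, relaxed molecules of the two sides at M06-2X/6-31G(d)//B3LYP-D3(BJ)/def2-SVP in the gas phase that comes to -33.9 kcal/mol. Next you meet a reaction energy in electronic energy between the separate, relaxed molecules of the two sides at PBE0-D3(BJ)/def2-SVP//B3LYP-D3(BJ)/def2-SVP in the gas phase that comes to -25.2 kcal/mol. The series closes with a reaction energy in electronic energy between the separate, relaxed molecules of the two sides at PBE0-D3(BJ)/def2-TZVP//B3LYP-D3(BJ)/def2-SVP in the gas phase that comes to -29.6 kcal/mol.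

Now return to the barrier and take the shifts, level by level. Set against B3LYP-D3(BJ)/def2-SVP, B3LYP-D3(BJ)/6-31G(d)//B3LYP-D3(BJ)/def2-SVP moves the barrier, counted from the reactant at its lowest located minimum, by 0.9 kcal/mol, which counts as about the same, both in electronic energy in the gas phase. Then, set against B3LYP-D3(BJ)/def2-SVP, B3LYP-D3(BJ)/def2-TZVP//B3LYP-D3(BJ)/def2-SVP lowers the barrier, counted from the reactant at its lowest located minimum, by 1.6 kcal/mol, both in electronic energy in the gas phase. Turning to the next level, set against B3LYP-D3(BJ)/def2-SVP, M06-2X/6-31G(d)//B3LYP-D3(BJ)/def2-SVP raises the barrier, counted from the reactant at its lowest located minimum, by 2.5 kcal/mol, both in electronic energy in the gas phase. Then, set against B3LYP-D3(BJ)/def2-SVP, PBE0-D3(BJ)/def2-SVP//B3LYP-D3(BJ)/def2-SVP raises the barrier, counted from the reactant at its lowest located minimum, by 4.2 kcal/mol, both in electronic energy in the gas phase. And to close the series, set against B3LYP-D3(BJ)/def2-SVP, PBE0-D3(BJ)/def2-TZVP//B3LYP-D3(BJ)/def2-SVP raises the barrier, counted from the reactant at its lowest located minimum, by 2.7 kcal/mol, both in electronic energy in the gas phase.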